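A: Start from the drawing, `C/[C:5](=[N:7]\C(=O)C#N)[CH2:8][OH:2]`. C5 carries a methyl group, is doubly bonded to N7, and is singly bonded to C8. N7 bears an acyl group that ends in a cyano group. C8 is a methylene carbon holding H8 and the hydroxyl oxygen O2, and O2 holds H2.

B: And the other side of the arrow?

A: `C[CH:5]([NH:7]C(=O)C#N)[CH:8]=[O:2]`. Two hydrogens have changed places. H2 leaves the oxygen, meaning O2-H2 breaks and N7-H2 forms. H8 leaves the methylene carbon, meaning C8-H8 breaks and C5-H8 forms.

B: Then the heavy-atom bonds must adjust as well.

A: Yes. C8-O2 rises to a double bond, which gives the aldehyde. C5-N7 drops to a single bond, which leaves an amide nitrogen.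

B: How are the reacting atoms arranged at the saddle point?

A: There they form a ring of six atoms: C5, N7, H2, O2, C8 and H8.

B: At which level was that geometry found?

A: At B3LYP-D3(BJ)/def2-SVP, in the gas phase. The other levels are single points on the saddle point and on the minima on both sides.

B: Then my questions are these. How high is the barrier at the geometry's own level? What do the other two levels give for it? Which way does each one move the number, and by how much?

A: A convention comes before any energy: unless something else is named, an energy here is an electronic energy at B3LYP-D3(BJ)/def2-SVP in the gas phase, and a barrier is counted from the minimum at the reactant end of the path.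

B: Understood. The barriers, please.

A: For this double hydrogen shift, with the saddle point and the minima on both sides kept as optimised at B3LYP-D3(BJ)/def2-SVP, the barrier in electronic energy above the minimum at the reactant end of the path in the gas phase comes to 37.3 kcal/mol at B3LYP-D3(BJ)/def2-SVP, 39.9 kcal/mol at M06-2X/def2-TZVP and 39.8 kcal/mol at ωB97M-V/def2-TZVP.

B: What of the energy between the two minima?

A: The geometry's own level yields a reaction energy in electronic energy between the minima at the two ends of the path at B3LYP-D3(BJ)/def2-SVP in the gas phase that comes to -14.9 kcal/mol. Next stands a reaction energy in electronic energy between the minima at the two ends of the path at M06-2X/def2-TZVP//B3LYP-D3(BJ)/def2-SVP in the gas phase that comes to -12.6 kcal/mol. The third value is a reaction energy in electronic energy between the minima at the two ends of the path at ωB97M-V/def2-TZVP//B3LYP-D3(BJ)/def2-SVP in the gas phase that comes to -13.2 kcal/mol.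

B: Now the shifts in the barrier, in the same order of levels.

A: In electronic energy in the gas phase, the change from B3LYP-D3(BJ)/def2-SVP to M06-2X/def2-TZVP//B3LYP-D3(BJ)/def2-SVP raises the barrier, counted from the minimum at the reactant end of the path, by 2.7 kcal/mol.

B: And the other level?

A: In electronic energy in the gas phase, the change from B3LYP-D3(BJ)/def2-SVP to ωB97M-V/def2-TZVP//B3LYP-D3(BJ)/def2-SVP raises the barrier, counted from the minimum at the reactant end of the path, by 2.5 kcal/mol.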